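Five atoms make up the ring in which the bonds change, as the labelled reaction draws them: `C=C[C:3]#[N+:7][O-:5].CC(=O)C1=CC(=O)[CH:1]=[CH:2]C1=O>>C=C[C:3]1=[N:7][O:5][C@@H:1]2C(=O)C=C(C(C)=O)C(=O)[C@H:2]12`. Three of these atoms, C3, N7 and O5, belong to a nitrile oxide, drawn with a triple bond between C3 and N7, a positive charge on N7 and a negative charge on O5. C3 carries a vinyl group. The other two, C1 and C2, are neighbouring ring carbons of a benzoquinone, joined by a double bond and each bearing one hydrogen. Each of them has a ring carbonyl group as its other neighbour. The carbonyl group next to C2 is attached to the ring carbon that bears the acetyl group, whereas the carbonyl group next to C1 is attached to a ring carbon bearing a hydrogen. The new bond C3-C2 forms at one end of the double bond of the quinone, and the new bond O5-C1 forms at the other end. C2-C1 drops to a single bond, and C3-N7, triple in the nitrile oxide, is a double bond in the product, where N7 and O5 carry no formal charge. C1 now bears O5 and C2 now bears C3, and both carbons are stereocentres as drawn.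

This reaction's class has a card (the numbers of one class's reactions, counted together), which rests on 35 reactions of our own computing; each is, as drawn, a 1,3-dipolar cycloaddition of a nitrile oxide to an alkene; they all pair a nitrile oxide with a 2-substituted 1,4-benzoquinone; in all they have 14 to 18 non-hydrogen atoms. A barrier counts from the separated molecules; all energies are electronic, at ωB97M-V/def2-TZVP//B3LYP-D3(BJ)/def2-SVP in the gas phase. Eight of ten barriers of the card lie between 6.0 kcal/mol and 11.1 kcal/mol; the median is 8.8 kcal/mol. On its own members, one left out at a time, the card's estimate errs by 1.9 kcal/mol on the mean and stays within two kcal/mol for 57% of them. This reaction's own estimate, made without it, is 8.8 kcal/mol. Computed, this reaction's barrier comes to 8.6 kcal/mol. Against the card's middle eight tenths this barrier lies inside the span. The estimate came out 0.2 kcal/mol too high, a miss smaller than the card's mean error of 1.9 kcal/mol. At the saddle point, in eight of ten of the card's reactions C3-C2 measures between 2.09 Å and 2.20 Å; the card's estimate is 2.14 Å, the calculated length 2.14 Å; in eight of ten of the card's reactions O5-C1 measures between 2.16 Å and 2.37 Å; the card's estimate is 2.26 Å, the calculated length 2.26 Å.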